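As drawn in `C1CCC(/[CH:4]=[CH:2]\[O:9][CH2:3][C:7]#[CH:6])C1>>C1CCC([C@H:4]([CH:6]=[C:7]=[CH2:3])[CH:2]=[O:9])C1`, a cyclopentyl group sits on C4 of the reactant, and a terminal alkyne sits next to C3. The step drawn here, read from left to right, is a propargyl Claisen-type [3,3]-sigmatropic rearrangement to an allene. The reactant is an ether: O9 links the alkene carbon C2 to the methylene carbon C3. C2 is double-bonded to C4, and each of these two alkene carbons bears one hydrogen; the double bond is drawn with O9 and the cyclopentyl ring on the same side. C3 bears two hydrogens and is joined to C7, and C7 is triple-bonded to C6, the alkyne end, which bears one hydrogen. The cyclopentyl group is a saturated ring of five carbons, joined through one ring carbon to C4, and it carries no further substituent. The reacting atoms run as a chain from C4 through C2, O9, C3 and C7 to C6. The new carbon-carbon bond C4-C6 forms between the ends of that chain, and the O9-C3 bond breaks. C2-O9 rises to a double bond, C3-C7 rises to a double bond, C4-C2 drops to a single bond, and C7-C6 drops from a triple to a double bond. At the saddle point the reacting atoms form a ring of six atoms. The product is an aldehyde that carries an allene: C2 is the aldehyde carbon, and C6, C7 and C3 make up the allene, which ends in the methylene carbon C3. C4 bears the cyclopentyl group, C2, C6 and one hydrogen, and it is a stereocentre drawn in one configuration. Counted from the reactant at its lowest located minimum: electronic energies, gas phase, geometries from B3LYP-D3(BJ)/def2-SVP throughout. This step's barrier is 26.6 kcal/mol at B3LYP-D3(BJ)/def2-SVP and 26.0 kcal/mol at B3LYP-D3(BJ)/def2-TZVP: it moves by -0.6 kcal/mol. The 177 steps of its class computed alike show -1.1 kcal/mol in the median for that change, eight of ten between -1.8 kcal/mol and +0.1 kcal/mol: this step lies inside that span. The barrier at B3LYP-D3(BJ)/def2-SVP with the class's median added came within 1.2 kcal/mol of the barrier at B3LYP-D3(BJ)/def2-TZVP in eight of ten or more of these steps: allow for as much on a next step of the class. This step's own sum, 25.5 kcal/mol, misses its barrier at B3LYP-D3(BJ)/def2-TZVP by 0.5 kcal/mol: within the allowance; without the median added the miss is 0.6 kcal/mol; this step is itself among the 177 steps counted.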